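Reaction as drawn, to keep in front of me: `O=[C:1]=[CH:3]Br.C1C[CH:8]=[CH:7]O1>>O=[C:1]1[C@H:3](Br)[C@H:8]2CCO[C@@H:7]12`. Groups at the labelled carbons of `O=[C:1]=[CH:3]Br`: C3 carries bromine and one hydrogen and is double-bonded to C1, and C1 is double-bonded in turn to the oxygen and carries no other substituent. In `[CH:8]1=[CH:7]OCC1` the carbon-carbon double bond runs between C7 and C8, each with one hydrogen. C7 carries the ring oxygen directly, while C8 carries a ring methylene. That alkene belongs to a five-membered ring made of the oxygen, C7, C8 and two methylene carbons. The step drawn here, read from left to right, is a [2+2] cycloaddition of a ketene with an alkene to a cyclobutanone.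

Pairing, from the labels: C3 of the ketene meets C8 of the alkene, and C1 of the ketene meets C7. So the carbon with the bromine joins the alkene carbon next to the methylene, and the carbon with the oxygen joins the alkene carbon that holds the ring oxygen. Two bonds form, C3-C8 and C1-C7. C3-C1 drops to a single bond, and C7-C8 drops to a single bond. No atom leaves: the product holds every atom of both molecules.

New in `O=[C:1]1[C@H:3](Br)[C@H:8]2CCO[C@@H:7]12` is a four-membered ring of C1, C3, C8 and C7, fused to the old five-membered ring along C7-C8. C1 is now a ketone carbon between C3 and C7. C3 bears the bromine and a hydrogen, C8 the ring methylene and a hydrogen, C7 the ring oxygen and a hydrogen. The drawing gives C3, C8 and C7 defined stereocentres.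

Counted from the separated molecules; in this class two molecules meet at the saddle point; all at B3LYP-D3(BJ)/def2-SVP in the gas phase, the geometries and harmonic frequencies too. The energy that vibrations keep at absolute zero, the zero-point energy, differs between starting point and saddle point: that difference is added. The barrier goes from 18.2 kcal/mol in electronic energy to 19.4 kcal/mol with zero-point energy: by +1.2 kcal/mol. 86 reactions counted for the class: a median correction of +1.4 kcal/mol, four in five between +0.9 kcal/mol and +1.9 kcal/mol. What to try on a further reaction of the class: add 1.4 kcal/mol, allow a margin of 0.5 kcal/mol; at least four cases in five stayed inside that. Here: 19.6 kcal/mol by the sum, 19.4 kcal/mol by the calculation: 0.2 kcal/mol apart, inside the margin.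

How often such an estimate holds was counted on some computed cases of the class; for further cases it may hold less often.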